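What can be read off the drawing, before anything is assumed? `C[C:6](=O)/[C:9](C)=[CH:4]/CN>>C[C:9]#[C:4]CN.C[CH:6]=O` On the left, C6 is a carbonyl carbon that carries a methyl group and the oxygen, and it is bonded to C9. C9 carries the second methyl group and is joined by a double bond to C4. C4 carries the aminomethyl group and H4. The nitrogen stands one carbon away from C4 and is bonded to no reacting atom. On the right stand two molecules: an alkyne, in which C9 and C4 are joined by a triple bond, and an aldehyde, in which C6 carries the former H4.

The list of changes can be read off as well. C6-H4 forms, C4-H4 breaks and C6-C9 breaks, while C9-C4 goes from drawn double to drawn triple. C4 and C6 are not bonded to each other, so H4 must cross between them with C9 in the middle. At the transition state the reacting atoms form a ring of four atoms. The drawing says which bonds change. It says nothing about the cost, or about the sequence.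

Here a forecaster, working from the structures alone, had to commit itself. The forecaster judged a four-centred hydrogen shift poorly suited to orbital overlap. It expected C4-H4, a vinylic bond, to be among the strongest of carbon-hydrogen bonds. The forecaster reasoned that turning a conjugated enone into an alkyne and an aldehyde would be uphill in electronic energy. The forecaster inferred its barrier from the strong bond, the four-centred geometry and the uphill outcome. The forecaster concluded that an uphill step of this kind would have a late transition state, close to the alkyne and aldehyde pair. The forecaster pictured C6-C9 stretching before H4 was committed to C6. It expected H4 to complete its move near the top. The forecaster assumed one continuous stage, with a single transition state and no intermediate.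

A sceptic needs four things settled: how high the barrier is, where the top lies, in what sequence the bonds change, and in how many stages. On what footing can any of these be answered? What follows is electronic energy at B3LYP-D3(BJ)/def2-SVP in the gas phase wherever nothing else is named, with each barrier counted from the minimum at the reactant end of the path. Bond orders are Wiberg bond orders in the IAO basis and charges are IAO charges.

What is there to look at near the start? The hydrogen H4 between C4 and C6, and the bond C6-C9 beside them. At 4% of the stretch of the path in which the bonds change the electronic energy at B3LYP-D3(BJ)/def2-SVP in the gas phase is 33.9 kcal/mol above the minimum at the reactant end of the path, with C6-H4 at 2.01 Å (bond order 0.02), C4-H4 at 1.11 Å (0.90), C6-C9 at 1.51 Å (0.93).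

How high is the top, then? The calculation gives a barrier in electronic energy above the minimum at the reactant end of the path at B3LYP-D3(BJ)/def2-SVP in the gas phase that comes to 93.7 kcal/mol. Beside it stands a barrier in electronic energy above the minimum at the reactant end of the path at ωB97M-V/def2-TZVP//B3LYP-D3(BJ)/def2-SVP in the gas phase that comes to 94.1 kcal/mol. On the height of the top, the blind forecast of 75.0 kcal/mol for the barrier in electronic energy above the minimum at the reactant end of the path at B3LYP-D3(BJ)/def2-SVP in the gas phase was 18.7 kcal/mol too low.

Where does that top lie along the path? The transition state lies at 57% of the stretch of the path in which the bonds change. For the place of the top, the blind forecast that the transition state would be late holds: judged by how far the bond changes have come, the transition state is late.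

Do the bonds change together or one after the other? The two bonds to H4 come up for questioning, and then the carbon-carbon bond. Along the path C4-H4 and C6-H4 change together. Along the path C6-C9 lags behind C4-H4. What does the top itself show for that carbon-carbon bond? At the transition state, C6-C9 is less advanced than C6-H4. On the sequence, the blind forecast that C6-C9 would change before C6-H4 along the path has the numbers leaning against it: they put C6-H4 ahead, though not by enough on every measure for a firm call. The forecast that the path would run in one stage holds: along the path the bonds change in one stage.

What remains to be inspected is the same trio of bonds at the close of the stretch. At 97% of the stretch of the path in which the bonds change the electronic energy at B3LYP-D3(BJ)/def2-SVP in the gas phase is 64.3 kcal/mol above the minimum at the reactant end of the path, with C6-H4 at 1.12 Å (bond order 0.88), C4-H4 at 2.22 Å (0.00), C6-C9 at 2.17 Å (0.16).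

The point at 97% of that stretch is not the path's end: its energy stands 24.5 kcal/mol above the minimum at the product end of the path. The calculation puts the whole step at a reaction energy of 39.8 kcal/mol in electronic energy between the minima at the two ends of the path at B3LYP-D3(BJ)/def2-SVP in the gas phase.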